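`CC(=O)[C:7]#[N+:9][O-:6].O=C/[CH:4]=[CH:8]/C(F)(F)F`

Five atoms carry the change: C7, N9 and O6 of `CC(=O)[C:7]#[N+:9][O-:6]` and C4 and C8 of `O=C/[CH:4]=[CH:8]/C(F)(F)F`, and at the transition state these reacting atoms form a ring of five. C7 bears the acetyl group, C4 the formyl group and C8 the trifluoromethyl group. Two new bonds close the ring: C7-C8 forms and O6-C4 forms. Within the ring, C7-N9 drops to a double bond and C8-C4 drops to a single bond. The product is `CC(=O)[C:7]1=[N:9][O:6][C@H:4](C=O)[C@H:8]1C(F)(F)F`, with both new bonds in place.

How high does this one saddle point lie above its starting point, and how does the answer depend on the kind of energy in which it is quoted? A convention has to be fixed at this point: the level is ωB97M-V/def2-TZVP//B3LYP-D3(BJ)/def2-SVP in the gas phase and the energies are given in electronic energy, unless something else is named; a barrier is counted from the separated molecules. On these terms the calculation finds a 9.8 kcal/mol barrier in electronic energy above the separated molecules at ωB97M-V/def2-TZVP//B3LYP-D3(BJ)/def2-SVP in the gas phase. What does the vibrational ground state contribute? With it included, the same saddle point shows a 10.8 kcal/mol barrier in electronic energy with zero-point energy above the separated molecules at ωB97M-V/def2-TZVP//B3LYP-D3(BJ)/def2-SVP in the gas phase. The thermal terms come next, and going from electronic energy to enthalpy at B3LYP-D3(BJ)/def2-SVP in the gas phase moves the barrier, counted from the separated molecules, by 0.4 kcal/mol, which counts as about the same. What happens on the way to the free energy of two molecules that become one? Here going from electronic energy to free energy (harmonic, 1 atm) at B3LYP-D3(BJ)/def2-SVP in the gas phase raises the barrier, counted from the separated molecules, by 14.8 kcal/mol. The computed result is a 24.5 kcal/mol barrier in free energy (harmonic, 1 atm) above the separated molecules at ωB97M-V/def2-TZVP//B3LYP-D3(BJ)/def2-SVP in the gas phase.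

Two choices remain within the free energy. One is the standard state, and for the other concentration the optimised structures yield a 22.7 kcal/mol barrier in free energy (harmonic, 1 M) above the separated molecules at ωB97M-V/def2-TZVP//B3LYP-D3(BJ)/def2-SVP in the gas phase. The second choice concerns the soft vibrations. In the treatment after Grimme, the entropy of each vibration is interpolated between that of a harmonic oscillator and that of a free rotor, lying closer to the rotor the softer the vibration is, while zero-point energy and enthalpy stay harmonic. With this treatment the step has a 25.2 kcal/mol barrier in free energy (low modes after Grimme, 1 atm) above the separated molecules at ωB97M-V/def2-TZVP//B3LYP-D3(BJ)/def2-SVP in the gas phase.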